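Which bonds have to be made and broken in `C[c:4]1[n:9][n:8](-c2cccc(Br)c2)[c:3](=O)[o:2]1>>C[C:4]#[N+:9][N-:8]c1cccc(Br)c1.O=[C:3]=[O:2]`, and what barrier does the step have?

The step drawn here, read from left to right, is a loss of carbon dioxide from a 1,3,4-oxadiazol-2(3H)-one to a nitrile imine.

Two bonds have to break, C4-O2 and N8-C3, and none has to form. The reactant `C[c:4]1[n:9][n:8](-c2cccc(Br)c2)[c:3](=O)[o:2]1` is a five-membered ring running C4, N9, N8, C3, O2 and back to C4. C4 bears a methyl group, N8 bears a phenyl group with a bromine meta to the point of attachment, and C3 bears the exocyclic carbonyl oxygen. With C4-O2 broken, O2 stays bonded to C3 alone, and C3-O2 rises to a double bond, which gives `O=[C:3]=[O:2]` with C3 at its centre. C4-N9, a double bond as the ring is drawn, stands as a triple bond in `C[C:4]#[N+:9][N-:8]c1cccc(Br)c1`. That open chain runs from the methyl group through C4, N9 and N8 to the bromophenyl group. Its formal charges are plus on N9 and minus on N8, whereas the reactant is drawn with no formal charge on any atom.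

A solvent model enters by single points alone, on the geometries optimised in the gas phase; every barrier here is an electronic energy at B3LYP-D3(BJ)/def2-SVP; each barrier stands above the reactant at its lowest located minimum. From the gas phase to a conductor-like polarizable continuum model of toluene this step's barrier goes from 53.7 kcal/mol to 51.7 kcal/mol, and the shift is -2.0 kcal/mol. Looking at all 111 counted steps of this class, a median shift of -2.1 kcal/mol is found, and a span of -2.8 kcal/mol to -1.4 kcal/mol for eight of ten; this step, itself counted, lies within that span. If a further step of this class is in question, the barrier in the conductor-like model of toluene is estimated as the one in the gas phase less 2.1 kcal/mol; the margin on that is 0.7 kcal/mol, the farthest that the span runs from its median; the margin is as wide as the shift scatters in the class and says nothing of a model's accuracy. This step's barrier by the rule is 53.7 kcal/mol less 2.1 kcal/mol, which is 51.6 kcal/mol, and the calculation in the conductor-like model of toluene has 51.7 kcal/mol, so that 0.1 kcal/mol lies between the two, inside the margin; the barrier in the gas phase, left as it is, lies 2.0 kcal/mol from the value computed in the conductor-like model of toluene.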